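`O=[C:5]1[CH:3]=[CH:7][C@@:4]1(F)c1cccnc1>>O=[C:5]=[CH:3]/[CH:7]=[C:4](/F)c1cccnc1`

`CC[C@:4]1(F)[CH:7]=[CH:3][C:5]1=O>>CC/[C:4](F)=[CH:7]\[CH:3]=[C:5]=O`

Taken from left to right as drawn, the one reaction is an electrocyclic ring opening of a cyclobutenone to a vinylketene and so is the other.

The 3-pyridyl member and the ethyl member share one frame: each has on its left-hand side a four-membered ring of carbon atoms with a carbonyl group and a ring double bond, and each has on its right-hand side an open chain with a ketene unit at one end. In the ring, C5 carries the carbonyl oxygen, C3 and C7 are joined by the double bond, and C4 is a saturated carbon bonded to C5, C7, a fluorine atom and one other group. Between the two sides, C5-C4 breaks, so the ring is open on the right. C5-C3 rises to a double bond, which leaves C5 doubly bonded to oxygen and to C3. C3-C7 drops to a single bond, and C7-C4 rises to a double bond. The one group changed from one member to the other is the substituent on C4: a 3-pyridyl ring in the 3-pyridyl member, an ethyl group in the ethyl member. On each side it sits directly on C4, an atom whose bonds change: on the left-hand side C4 is an end of the bond that breaks, and on the right-hand side it is the chain-end carbon of the new double bond to C7.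

Two reaction energies within 1.0 kcal/mol of each other are too close to call; otherwise the more negative one is named as the lower; only the kind of energy changes; level and medium stay B3LYP-D3(BJ)/def2-SVP and the gas phase; right-hand side less left-hand side, taken between the reactant and the product, each at its lowest located minimum: that is either member's reaction energy; reactants and products keep the structures optimised at B3LYP-D3(BJ)/def2-SVP, where their harmonic frequencies are computed as well; each free energy is that of ideal gases at 1 atm and 298.15 K. In electronic energy the reaction energy of the 3-pyridyl member is -9.8 kcal/mol and that of the ethyl member -6.8 kcal/mol; the difference comes to 3.0 kcal/mol, and the lower value belongs to the 3-pyridyl member. In free energy, -10.8 kcal/mol is computed as the reaction energy of the 3-pyridyl member, -8.9 kcal/mol as that of the ethyl member: a difference of 1.9 kcal/mol, and the 3-pyridyl member lies lower. The difference, the ethyl member's reaction energy less the 3-pyridyl member's, is what a formal exchange would cost or give: the ethyl member's reaction forwards together with the 3-pyridyl member's backwards. The 3-pyridyl member's reaction energy shifts by -1.0 kcal/mol between electronic energy and free energy; the ethyl member's shifts by -2.1 kcal/mol; the difference reads +3.0 kcal/mol in electronic energy and +1.9 kcal/mol in free energy and so changes by 1.1 kcal/mol. In this class, where 275 pairs of 256 reactions are counted, 0.5 kcal/mol is the median size of a difference's change, 2.0 kcal/mol that of a reaction energy's shift; in eight pairs out of ten the change is 1.0 kcal/mol or less; of 198 pairs with a lower member in electronic energy, that member is still the lower in free energy in 188, the other one in none, and the call is too close in 10; this pair was itself counted. On a further pair from this class, take the difference as it stands in electronic energy and use that value in free energy: eight pairs out of ten stay within 1.0 kcal/mol; in 188 of the 198 ranked pairs the lower member stays the same; for a single reaction energy the median shift is 2.0 kcal/mol, two times the difference's 0.5 kcal/mol or more; the 1.0 kcal/mol reflects how the differences scatter, not how accurate the harmonic treatment is. The rule, applied to this pair, misses by 1.1 kcal/mol, outside the 1.0 kcal/mol allowed; the ranking is the same both times: the 3-pyridyl member lies lower in electronic energy and in free energy.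

How often such an estimate holds was counted on some computed cases of the class; for further cases it may hold less often.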